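The bonds to be made and broken are named by the atom labels of the reaction as drawn: `[CH2:1]=[O+:2][O-:7].Clc1cccc([CH:6]=[CH2:3])c1>>Clc1cccc([C@H:6]2[CH2:1][O:2][O:7][CH2:3]2)c1`. As drawn, from left to right, this step is a 1,3-dipolar cycloaddition of a carbonyl oxide to an alkene. The left side holds two separate molecules. The carbonyl oxide `[CH2:1]=[O+:2][O-:7]` is a chain of three heavy atoms: C1 carries two hydrogens and a double bond to O2, O2 bears a formal positive charge, and the terminal O7 bears a formal negative charge. The alkene `Clc1cccc([CH:6]=[CH2:3])c1` is a chlorostyrene: its double bond joins C6, which carries one hydrogen and the aryl ring, to the terminal methylene carbon C3, and the chlorine stands meta to C6 on that ring. The right side holds one neutral molecule, `Clc1cccc([C@H:6]2[CH2:1][O:2][O:7][CH2:3]2)c1`. Two new bonds appear in it: C1-C6 forms between the two carbons, one from each partner, and O7-C3 forms between the terminal oxygen and the methylene end of the alkene. The step breaks no bond outright: C1-O2 drops to a single bond, and C6-C3 drops to a single bond. The formal charges on O2 and O7 are gone. The atoms C6, C1, O2, O7 and C3 make up a five-membered ring, a dioxolane, and the aryl ring and one hydrogen sit on C6. One set of geometries, optimised at B3LYP-D3(BJ)/def2-SVP, serves both levels; a reaction energy is the difference between the separate, relaxed molecules of the two sides; the comparison is of electronic energies in the gas phase. At B3LYP/def2-SVP this step's reaction energy is -59.8 kcal/mol; at B3LYP-D3(BJ)/def2-SVP it is -64.7 kcal/mol, a shift of -4.9 kcal/mol. In this class, with 241 steps counted, the median shift is -5.2 kcal/mol and eight of ten fall between -6.5 kcal/mol and -4.5 kcal/mol; among those counted, this step lies inside that span. Given a further step of the class, the reaction energy at B3LYP-D3(BJ)/def2-SVP is estimated as the one at B3LYP/def2-SVP less 5.2 kcal/mol, give or take 1.3 kcal/mol (how far the span above reaches from its median); the margin is on the shift between the two levels alone, not on how accurate either level is. For this step the rule yields -59.8 kcal/mol less 5.2 kcal/mol, that is -65.0 kcal/mol, where B3LYP-D3(BJ)/def2-SVP gives -64.7 kcal/mol, a gap of 0.3 kcal/mol, inside the margin.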